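`Clc1cccc([C:1]([CH:4]=[C:6]=[O:5])=[O:8])c1.C[C:2]#[CH:10]>>C[c:2]1[o:8][c:1](-c2cccc(Cl)c2)[cH:4][c:6](=[O:5])[cH:10]1`

`Clc1cccc([C:1]([CH:4]=[C:6]=[O:5])=[O:8])c1.CO[C:2]#[CH:10]>>CO[c:2]1[o:8][c:1](-c2cccc(Cl)c2)[cH:4][c:6](=[O:5])[cH:10]1`

Read from left to right, both reactions drawn here are of one class: each is a [4+2] cycloaddition of an alpha-oxoketene with an alkyne to a 4H-pyran-4-one.

The single change between the two structures lies on C2 of the alkyne: the methyl member carries a methyl group on that atom, and the methoxy member carries a methoxy group, attached through its oxygen. Everything else in the two drawings is the same. C2 is joined by a triple bond to C10, the terminal alkyne carbon, which bears one hydrogen. The partner of the alkyne in both members is the alpha-oxoketene. Its ketene unit runs from C4, which bears one hydrogen, through C6 to O5. C4 is also bonded to the ketone carbon C1, whose carbonyl oxygen is O8, and C1 carries a phenyl ring with a chlorine atom meta to the point of attachment.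

In both members two bonds form, O8-C2 and C6-C10, and no bond is drawn as breaking. O8-C1 drops to a single bond, as does C4-C6, while C1-C4 rises to a double bond and the triple bond C2-C10 becomes a double bond. The changed group therefore stands directly on an atom that gains a bond.

Each product is a six-membered ring holding one oxygen atom. In that ring O8 links C1 and C2, C6 bears O5 as a carbonyl group, C1 keeps the chlorophenyl ring, and C2 keeps the methyl group in the methyl member and the methoxy group in the methoxy member.

Every barrier below is an electronic energy in the gas phase; the zero of both barriers is the separated molecules; one set of geometries, from B3LYP-D3(BJ)/def2-SVP, serves both levels; gaps of 1.0 kcal/mol or less are left uncalled.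

At B3LYP-D3(BJ)/def2-SVP the calculation gives 11.9 kcal/mol for the methyl member and 2.7 kcal/mol for the methoxy member; between the two lies a gap of 9.2 kcal/mol, the methoxy member being the lower.

At ωB97M-V/def2-TZVP one finds a barrier of 19.5 kcal/mol for the methyl member and of 9.5 kcal/mol for the methoxy member; the methoxy member's is the lower by 10.0 kcal/mol.

With the change of level the methyl member's barrier moves by +7.6 kcal/mol and the methoxy member's by +6.8 kcal/mol: the gap (the methoxy member's barrier less the methyl member's) goes from -9.2 kcal/mol to -10.0 kcal/mol and so moves by 0.8 kcal/mol.

Across 299 counted pairs of 216 reactions in this class, by size, the median move is 7.6 kcal/mol for a barrier and 0.5 kcal/mol for a gap, and eight gaps of ten move by 0.9 kcal/mol or less; among the 196 pairs with a called gap at B3LYP-D3(BJ)/def2-SVP the order is the same at ωB97M-V/def2-TZVP for 168, the other way round for none and too close to call for 28; the count takes in this pair too.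

When a further pair of the class is taken up, the gap at ωB97M-V/def2-TZVP is estimated as the gap at B3LYP-D3(BJ)/def2-SVP, plus or minus 0.9 kcal/mol in eight cases of ten; a barrier by itself moves by 7.6 kcal/mol in the median, at least twice as far as a gap (0.5 kcal/mol); these numbers are on the change of level alone, not on how true either level is.

With 0.8 kcal/mol, the move of this pair's gap lies within the allowance of 0.9 kcal/mol; the order of the two holds, with the methoxy member the lower at B3LYP-D3(BJ)/def2-SVP as at ωB97M-V/def2-TZVP.

How often such an estimate holds was counted on some computed cases of the class; for further cases it may hold less often.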